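Exam question: for the step `CC[C:5]#[N+:8][O-:2].C[N:7]=[CH2:3]>>CC[C:5]1=[N:8][O:2][CH2:3][N:7]1C`, which bonds change, in what sequence, how far along is the transition state, and how high is the barrier?

The bonds change in a ring of five atoms: O2, N8, C5, N7 and C3. As drawn, from left to right, this step is a 1,3-dipolar cycloaddition of a nitrile oxide to an imine. Partner A is `CC[C:5]#[N+:8][O-:2]`, which bears O2, C5 and N8, and partner B is `[CH2:3]=[N:7]C`, which bears C3 and N7.

Start with the drawn structures. In partner A, C5 carries the ethyl group and is triply bonded to N8, and N8, with its formal positive charge, carries O2, with its formal negative charge. In partner B, N7 carries a methyl group and is doubly bonded to C3, a methylene end. Both of these groups stay in place throughout. Two bonds must form: C5-N7 and O2-C3. As drawn, nothing breaks. C5-N8 drops to a double bond, and N7-C3 drops to a single bond. N8-O2 is drawn single on both sides, and only a computed bond order can say anything about it.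

That leaves four questions. Which of the two new bonds changes first? Does the path have an intermediate? Where between reactants and product does the transition state lie? What does each partner pay to get there?

The optimised saddle point has a single imaginary frequency of 405i cm-1 and 2.03 Å for C5-N7 and 2.38 Å for O2-C3 at the transition state. For comparison, the product end of the path has C5-N7 at 1.39 Å at the product end of the path and O2-C3 at 1.41 Å.

To judge progress, bond orders are needed, and the bond orders are of Wiberg's kind, in the IAO basis, at B3LYP-D3(BJ)/def2-SVP. C5-N7 has made 30% of its change in bond order at the transition state, and O2-C3 has made 20% of its change in bond order. Among the bonds already present, the transition state has a bond order of 2.10 for C5-N8, a bond order of 1.73 for N7-C3 and a bond order of 1.35 for N8-O2.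

Now the sequence. Along the path C5-N7 changes before O2-C3. The path has a single stage. As for position, on average the two forming bonds stand at 25% of their change in bond order at the transition state, and this is an early transition state.

Next come the energies. The setting, unless another is named: electronic energy, ωB97M-V/def2-TZVP//B3LYP-D3(BJ)/def2-SVP, the gas phase, with a barrier measured from the separated molecules. How high is the climb to this saddle point? The calculation gives a barrier that comes to 10.9 kcal/mol in electronic energy above the separated molecules at ωB97M-V/def2-TZVP//B3LYP-D3(BJ)/def2-SVP in the gas phase.

What does it cost to bend each partner into shape, and what do the bent partners win back from each other? The 20.2 kcal/mol of electronic energy to distort partner A, the 1.6 kcal/mol of electronic energy to distort partner B and the electronic interaction energy of -14.7 kcal/mol between them add up to the barrier of 7.1 kcal/mol in electronic energy above the separated molecules at B3LYP-D3(BJ)/def2-SVP in the gas phase.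

Which partner gives electrons across the smaller orbital gap? Here the gap from the HOMO of partner B to the LUMO of partner A at B3LYP-D3(BJ)/def2-SVP, 7.4 eV, is larger than the gap from the HOMO of partner A to the LUMO of partner B at B3LYP-D3(BJ)/def2-SVP, 6.5 eV.

Where does the step end, once the ring is closed and the product has relaxed? It ends with a reaction energy of -45.9 kcal/mol in electronic energy between the separate, relaxed molecules of the two sides at ωB97M-V/def2-TZVP//B3LYP-D3(BJ)/def2-SVP in the gas phase.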